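`c1coc([C:6]#[CH:9])c1.C[S:3][OH:2]`

Reading the drawing at the reacting atoms: the alkyne is an ethynylfuran, where C6 carries the furan ring, joined through the ring carbon next to the ring oxygen, and C9 at the open end carries one hydrogen. The partner is methanesulfenic acid: S3 carries a methyl group and O2, and O2 carries H2. The step as drawn: `c1coc([C:6]#[CH:9])c1.C[S:3][OH:2]>>C[S@@:3]([C:6](c1ccco1)=[CH2:9])=[O:2]`. The step drawn here, read from left to right, is a syn addition of a sulfenic acid to an alkyne over five centres, giving the vinyl sulfoxide.

Notes on the bonds: two bonds form and one breaks. O2-H2 breaks, and H2 passes from oxygen to carbon, where C9-H2 forms. At the other alkyne carbon, C6-S3 forms, with sulfur as the attached atom and O2 staying on sulfur. C9-C6 is drawn triple on the left and double on the right. New in the product: C6 bears the furan ring, S3 and the double bond to C9; C9 is a methylene end with two hydrogens; S3 bears the methyl group, C6 and an oxygen drawn double, with no hydrogen left on that oxygen, and it is drawn as a stereocentre.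

One level throughout, B3LYP-D3(BJ)/def2-SVP, geometries and harmonic frequencies included; 298.15 K, ideal gases at 1 atm each; in this class two molecules meet at the saddle point; each barrier is taken from the separated molecules. The Gibbs free energy of activation is the electronic barrier plus the changes in zero-point energy and thermal enthalpy, plus the entropy term, which is minus the temperature times the change in entropy. This step's barrier is 4.6 kcal/mol in electronic energy and 15.6 kcal/mol in free energy: a correction of +11.0 kcal/mol. By itself the entropy term is +12.9 kcal/mol: two molecules that moved freely are one unit at the saddle point, and that motion is now vibration. Over 338 counted steps of the class: a median correction of +10.7 kcal/mol, +9.4 kcal/mol to +12.2 kcal/mol for four in five; this step's correction lies inside that range. The rule to carry over: electronic barrier plus 10.7 kcal/mol gives the barrier in free energy, within 1.5 kcal/mol for at least four in five counted steps. Here: 15.3 kcal/mol by the sum, 15.6 kcal/mol by the calculation: 0.3 kcal/mol apart, inside the margin.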